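`FC(F)[C:8]#[N+:1][CH2-:4].COC(=O)[C:2]#[N:9]`

A difluoromethyl group sits on C8 of `FC(F)[C:8]#[N+:1][CH2-:4]`, and C8 is drawn with a triple bond to N1, which bears the formal positive charge. N1 in turn carries C4, a methylene end with the formal negative charge. The other molecule, `COC(=O)[C:2]#[N:9]`, has a methyl ester group on C2, its carbonyl carbon joined directly to C2, and C2 is drawn with a triple bond to N9, which carries no further group. The whole reaction as drawn is `FC(F)[C:8]#[N+:1][CH2-:4].COC(=O)[C:2]#[N:9]>>COC(=O)[C:2]1=[N:9][CH2:4][N:1]=[C:8]1C(F)F`. As drawn, from left to right, this step is a 1,3-dipolar cycloaddition of a nitrile ylide to a cyano group.

Two bonds form, C8-C2 and C4-N9. C2-N9 and C8-N1 are each drawn triple on the left and double on the right. The ring in `COC(=O)[C:2]1=[N:9][CH2:4][N:1]=[C:8]1C(F)F` holds five atoms. In that ring C2 still bears the ester group and C8 the difluoromethyl group, the two carbons now bonded to each other, while C4 stands as a methylene between N9 and N1. The drawn product carries no formal charges. What the drawing cannot give is an energy, or the way these bonds arrive along the path, and for those the discussion turns to the calculation.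

What follows is electronic energy at B3LYP-D3(BJ)/def2-SVP in the gas phase, with each barrier counted from the complex of the two partners, wherever nothing else is named. By bond order is meant the Wiberg bond order in the IAO basis. The atoms to watch are C8 and C2 on one side, C4 and N9 on the other. The point at 2% of the stretch of the path in which the bonds change has an electronic energy at B3LYP-D3(BJ)/def2-SVP in the gas phase of 4.5 kcal/mol above the complex of the two partners, with 2.60 Å for C8-C2 (bond order 0.06), 2.74 Å for C4-N9 (0.06).

How high is the barrier? The calculation arrives at a barrier of 9.3 kcal/mol in electronic energy above the complex of the two partners at B3LYP-D3(BJ)/def2-SVP in the gas phase. Beside it stands a barrier of 9.9 kcal/mol in electronic energy above the complex of the two partners at ωB97M-V/def2-TZVP//B3LYP-D3(BJ)/def2-SVP in the gas phase.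

Where on the path does the transition state lie? The transition state lies at 38% of the stretch of the path in which the bonds change. How far have the forming bonds gone at that point? At the transition state the two forming bonds stand, on average, at 24% of their change in bond order; under 40% counts as early and over 60% as late, so it is early; the per cent of the stretch measures something else, the place on the way. Is one of the two ahead of the other there? C8-C2 and C4-N9 are about equally far along at the transition state.

Do the two bonds change together along the path, or one after the other? In the calculation, along the path C4-N9 and C8-C2 change together. Where does each of them reach the midpoint of its change? C8-C2 is half changed at 59% of the stretch of the path in which the bonds change, and C4-N9 is half changed at 58% of that stretch.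

Then the bonds to look at are again C8-C2 and C4-N9. The point at 73% of the stretch of the path in which the bonds change has an electronic energy at B3LYP-D3(BJ)/def2-SVP in the gas phase of 12.0 kcal/mol below the complex of the two partners, with 1.84 Å for C8-C2 (bond order 0.73), 1.84 Å for C4-N9 (0.74). The point at 73% of that stretch is not the path's end: its energy stands 44.9 kcal/mol above the minimum at the product end of the path. The step has a -56.9 kcal/mol reaction energy in electronic energy between the minima at the two ends of the path at B3LYP-D3(BJ)/def2-SVP in the gas phase.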